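Exam question: trace the reaction `F[C:1][F:7].FC(F)(F)[C:9]#[C:4]C1CCC1>>FC(F)(F)[C:9]1=[C:4](C2CCC2)[C@@:1]1(F)[F:7]` along its path, and state where its transition state lies, how far the bond changes have come there and how high the barrier stands.

Two bonds have to be made, C1-C9 and C1-C4, and the drawing shows none that breaks. Both end on C1, the carbon of the left-hand partner. That carbon carries F7 and a second fluorine. Counted on the drawing, C1 has two neighbours on the left of the arrow and four on the right. The other partner is an alkyne: C9 and C4 are joined by a triple bond, C9 carries a trifluoromethyl group and C4 a cyclobutyl group. On the right of the arrow C9 and C4 are joined by a double bond, and both fluorines and both groups stay where they were. The atoms C1, C9 and C4 now make up a ring. That ring has three members. As drawn, from left to right, this step is an addition of a singlet carbene to an alkyne (a cyclopropene forms).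

With the structures read, the numbers can enter. The level is B3LYP-D3(BJ)/def2-SVP in the gas phase and the energies are given in electronic energy, unless something else is named; a barrier is counted from the complex of the two partners. The bond orders are of Wiberg's kind, in the IAO basis and the charges are IAO charges. The part of the path to follow is the stretch in which C1-C9 and C1-C4 change, and the atoms to watch are C1, C9 and C4. At 2% of the stretch of the path in which the bonds change the electronic energy at B3LYP-D3(BJ)/def2-SVP in the gas phase is 2.1 kcal/mol above the complex of the two partners, with C1-C9 at 2.56 Å (bond order 0.07), C1-C4 at 2.95 Å (0.06).

Where does the transition state lie? The transition state lies at 33% of the stretch of the path in which the bonds change. How far have the bond changes come there? Judged by how far the bond changes have come at the transition state, 30% on average (under 40% early, over 60% late), the transition state is early; the per cent of the stretch says where it lies on the way, which is another measure. The path has a single stage. How high is the barrier? The climb comes out as a barrier in electronic energy above the complex of the two partners at B3LYP-D3(BJ)/def2-SVP in the gas phase that comes to 5.1 kcal/mol. Beside it stands a barrier in electronic energy above the complex of the two partners at ωB97M-V/def2-TZVP//B3LYP-D3(BJ)/def2-SVP in the gas phase that comes to 10.3 kcal/mol.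

Then C1-C9 and C1-C4 are read again, in the closing part of the stretch. At 99% of the stretch of the path in which the bonds change the electronic energy at B3LYP-D3(BJ)/def2-SVP in the gas phase is 29.0 kcal/mol below the complex of the two partners, with C1-C9 at 1.41 Å (bond order 1.04), C1-C4 at 1.70 Å (0.84). The point at 99% of that stretch is not the path's end: its energy stands 23.5 kcal/mol above the minimum at the product end of the path. The calculation gives a -52.5 kcal/mol reaction energy in electronic energy between the minima at the two ends of the path at B3LYP-D3(BJ)/def2-SVP in the gas phase.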